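In the bicyclic reactant `CC1(C)C[C@H:4]2[CH:7]=[CH:2][C@@H:5]1[C:8](=O)[O:6]2`, C4 carries the bridging oxygen O6 and is joined to a methylene group, while C5 carries the carbonyl carbon C8 and is joined to the ring carbon with two methyl groups. C4 and C5 are also linked through C7 and C2, which share a double bond. The six carbons C4, C7, C2, C5, the dimethyl carbon and the methylene carbon make up a ring, and C8 and O6 bridge it. The step as drawn is `CC1(C)C[C@H:4]2[CH:7]=[CH:2][C@@H:5]1[C:8](=O)[O:6]2>>O=[C:8]=[O:6].CC1(C)C[CH:4]=[CH:7][CH:2]=[CH:5]1`. As drawn, from left to right, this step is a retro-Diels-Alder loss of carbon dioxide from the bicyclic adduct of a 2-pyrone and an alkene. Two bonds break, C5-C8 and C4-O6. C5-C2 rises to a double bond, C7-C4 rises to a double bond, C2-C7 drops to a single bond and O6-C8 rises to a double bond. The carbon ring remains, now with two double bonds.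

The saddle point of this step and the minima on both sides were optimised at B3LYP-D3(BJ)/def2-SVP in the gas phase, and every other level named here is a single point on those structures. How high is the barrier at each level, and how far does each value stand from the value at the geometry's own level? On which side of zero does each reaction energy fall? The level is B3LYP-D3(BJ)/def2-SVP in the gas phase, the energies are given in electronic energy and a barrier is counted from the reactant at its lowest located minimum, unless something else is named.

On the optimised structures, the calculation arrives at a 31.4 kcal/mol barrier at B3LYP-D3(BJ)/def2-SVP in the gas phase, in electronic energy, above the reactant at its lowest located minimum. The first single point carries a 31.9 kcal/mol barrier at B3LYP/def2-SVP//B3LYP-D3(BJ)/def2-SVP in the gas phase, in electronic energy, above the reactant at its lowest located minimum. Next comes a 36.7 kcal/mol barrier at PBE0-D3(BJ)/def2-SVP//B3LYP-D3(BJ)/def2-SVP in the gas phase, in electronic energy, above the reactant at its lowest located minimum. Two further single points share one functional and differ in basis set. The first of them comes to a 40.6 kcal/mol barrier at M06-2X/6-31G(d)//B3LYP-D3(BJ)/def2-SVP in the gas phase, in electronic energy, above the reactant at its lowest located minimum. The second comes to a 38.0 kcal/mol barrier at M06-2X/6-311+G(d,p)//B3LYP-D3(BJ)/def2-SVP in the gas phase, in electronic energy, above the reactant at its lowest located minimum. The series closes with a 35.3 kcal/mol barrier at ωB97X-D/6-311+G(d,p)//B3LYP-D3(BJ)/def2-SVP in the gas phase, in electronic energy, above the reactant at its lowest located minimum.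

Now the reaction energies, level by level in the same order. The geometry's own level yields a reaction energy of -3.0 kcal/mol at B3LYP-D3(BJ)/def2-SVP in the gas phase, in electronic energy, between the separate, relaxed molecules of the two sides. The first single point yields a reaction energy of -9.1 kcal/mol at B3LYP/def2-SVP//B3LYP-D3(BJ)/def2-SVP in the gas phase, in electronic energy, between the separate, relaxed molecules of the two sides. Next stands a reaction energy of 4.2 kcal/mol at PBE0-D3(BJ)/def2-SVP//B3LYP-D3(BJ)/def2-SVP in the gas phase, in electronic energy, between the separate, relaxed molecules of the two sides. The pair that shares one functional shows a reaction energy of 3.6 kcal/mol at M06-2X/6-31G(d)//B3LYP-D3(BJ)/def2-SVP in the gas phase, in electronic energy, between the separate, relaxed molecules of the two sides and a reaction energy of -1.9 kcal/mol at M06-2X/6-311+G(d,p)//B3LYP-D3(BJ)/def2-SVP in the gas phase, in electronic energy, between the separate, relaxed molecules of the two sides. The series closes with a reaction energy of -4.3 kcal/mol at ωB97X-D/6-311+G(d,p)//B3LYP-D3(BJ)/def2-SVP in the gas phase, in electronic energy, between the separate, relaxed molecules of the two sides.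

How far does each barrier stand from the reference? The dispersion term comes first. At B3LYP-D3(BJ)/def2-SVP, in electronic energy, the D3(BJ) dispersion term moves the barrier, counted from the reactant at its lowest located minimum, by 0.5 kcal/mol: the two values count as about the same. The single points then follow in turn. With B3LYP-D3(BJ)/def2-SVP as the reference, PBE0-D3(BJ)/def2-SVP//B3LYP-D3(BJ)/def2-SVP gives a barrier, counted from the reactant at its lowest located minimum, that is 5.3 kcal/mol higher, in electronic energy in the gas phase. For the first of the pair, with B3LYP-D3(BJ)/def2-SVP as the reference, M06-2X/6-31G(d)//B3LYP-D3(BJ)/def2-SVP gives a barrier, counted from the reactant at its lowest located minimum, that is 9.2 kcal/mol higher, in electronic energy in the gas phase. For the second, with B3LYP-D3(BJ)/def2-SVP as the reference, M06-2X/6-311+G(d,p)//B3LYP-D3(BJ)/def2-SVP gives a barrier, counted from the reactant at its lowest located minimum, that is 6.6 kcal/mol higher, in electronic energy in the gas phase. For the remaining level, with B3LYP-D3(BJ)/def2-SVP as the reference, ωB97X-D/6-311+G(d,p)//B3LYP-D3(BJ)/def2-SVP gives a barrier, counted from the reactant at its lowest located minimum, that is 3.9 kcal/mol higher, in electronic energy in the gas phase.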